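`C[S:8]CC1CC1.C[CH:4](C)[Br:5]`

Start with the drawing, as you would at the bench with two bottles in hand. The sulfur S8 carries a methyl group on one side and a cyclopropylmethyl group on the other, so a methylene carbon stands between it and the cyclopropane ring. The carbon C4 carries two methyl groups and the bromine Br5, which makes it a secondary carbon. The drawn reaction is `C[S:8]CC1CC1.C[CH:4](C)[Br:5]>>C[S@@+:8](CC1CC1)[CH:4](C)C.[Br-:5]`. The new bond S8-C4 forms, C4-Br5 breaks, and the product side shows a positively charged sulfur next to a bromide ion. The cyclopropane ring appears unchanged on both sides.

As drawn, from left to right, this step is a bimolecular alkylation of a sulfide by an alkyl halide to a sulfonium salt.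

From these structures, what should the climb look like? The forecaster reasoned that sulfur should be easy to reach with two primary groups on it. It reasoned that a soft sulfur should suit a carbon-bromine bond. The forecaster expected the two methyl groups on C4 to push the barrier up against a primary centre. It thought that bromide should leave readily. The forecaster concluded that the barrier should be the usual one for a secondary bromide meeting a neutral sulfide in a polar solvent.

The energy of the whole step was a separate question. The forecaster argued that separating charge from neutral molecules should still cost energy. It judged that the new bond to a secondary carbon should be weaker than the carbon-bromine bond lost. It expected the step to end above its starting materials.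

Now for the calculation. The level is ωB97M-V/def2-TZVP//B3LYP-D3(BJ)/ma-def2-SVP (with p functions on hydrogen) in a conductor-like polarizable continuum model of acetonitrile and the energies are given in electronic energy, unless something else is named; a barrier is counted from the separated molecules; the geometries were optimised in that medium too. The step has to clear an 18.6 kcal/mol barrier in electronic energy above the separated molecules at ωB97M-V/def2-TZVP//B3LYP-D3(BJ)/ma-def2-SVP (with p functions on hydrogen) in a conductor-like polarizable continuum model of acetonitrile. The blind forecast of 24.0 kcal/mol for the barrier in electronic energy above the separated molecules at ωB97M-V/def2-TZVP//B3LYP-D3(BJ)/ma-def2-SVP (with p functions on hydrogen) in a conductor-like polarizable continuum model of acetonitrile came out 5.4 kcal/mol too high.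

That figure starts from two molecules far apart, and there is another place to start. The pair can first settle into a complex at the reactant end of the path, and from that minimum the climb is a 21.5 kcal/mol barrier in electronic energy above the complex of the two partners at ωB97M-V/def2-TZVP//B3LYP-D3(BJ)/ma-def2-SVP (with p functions on hydrogen) in a conductor-like polarizable continuum model of acetonitrile. Anyone quoting a barrier for this step has to name the starting point along with it. As for the distance between the two starting points, counted from the complex of the two partners the barrier in electronic energy at B3LYP-D3(BJ)/ma-def2-SVP (with p functions on hydrogen) in a conductor-like polarizable continuum model of acetonitrile is 3.8 kcal/mol higher than counted from the separated molecules. One caution: in a basis of this size each partner borrows the other's basis functions once the two are close, which lowers the complex and the transition state by a few kcal/mol against the separated molecules (basis-set superposition).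

Next, keep the structures and change only the method behind the energy. On the geometries optimised at B3LYP-D3(BJ)/ma-def2-SVP (with p functions on hydrogen), the saddle point's and those of the minima on both sides, the barrier in electronic energy above the separated molecules in a conductor-like polarizable continuum model of acetonitrile comes to 11.5 kcal/mol at B3LYP-D3(BJ)/ma-def2-SVP (with p functions on hydrogen), 12.4 kcal/mol at B3LYP-D3(BJ)/def2-TZVP, 19.0 kcal/mol at M06-2X/def2-TZVP, 16.3 kcal/mol at PBE0-D3(BJ)/def2-TZVP and 18.6 kcal/mol at ωB97M-V/def2-TZVP.

That leaves the question of where the step ends up. The calculation finds a reaction energy in electronic energy between the separate, relaxed molecules of the two sides at ωB97M-V/def2-TZVP//B3LYP-D3(BJ)/ma-def2-SVP (with p functions on hydrogen) in a conductor-like polarizable continuum model of acetonitrile that comes to -7.2 kcal/mol. On the energy of the whole step, the blind forecast of 10.0 kcal/mol for the reaction energy in electronic energy between the separate, relaxed molecules of the two sides at ωB97M-V/def2-TZVP//B3LYP-D3(BJ)/ma-def2-SVP (with p functions on hydrogen) in a conductor-like polarizable continuum model of acetonitrile came out 17.2 kcal/mol too high. The path itself ends with a reaction energy in electronic energy between the minima at the two ends of the path at ωB97M-V/def2-TZVP//B3LYP-D3(BJ)/ma-def2-SVP (with p functions on hydrogen) in a conductor-like polarizable continuum model of acetonitrile that comes to -10.6 kcal/mol. The same two minima also show a reaction energy in electronic energy between the minima at the two ends of the path at B3LYP-D3(BJ)/ma-def2-SVP (with p functions on hydrogen) in a conductor-like polarizable continuum model of acetonitrile that comes to -10.6 kcal/mol.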